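Which bonds have to be made and broken in `CC[C+]([CH:1]=[CH2:5])[C:3](C(C)(C)C)=[CH2:4]>>CCC1=[C:3](C(C)(C)C)[CH2:4][CH2:5][CH+:1]1`? The step drawn here, read from left to right, is a 4 pi electrocyclic ring closure of a pentadienyl cation. The one bond to be made is C5-C4, a new bond between the two methylene ends of the cation. C5-C1 drops to a single bond, and C3-C4 drops to a single bond. Nothing on the drawn structures breaks outright, and the step neither adds nor removes an atom.

The reactant, `[CH2:5]=[CH:1][C+](CC)[C:3](=[CH2:4])C(C)(C)C`, has a chain of five carbons running C5, C1, a central carbon, C3 and C4. That central carbon carries no label and bears the formal positive charge; its three neighbours are C1, C3 and the methylene carbon of an ethyl group, and it has no hydrogen. On one side stands a vinyl group, with C1 double-bonded to C5: C1 bears one hydrogen and C5 bears two. On the other side stands C3, double-bonded to C4. C3 bears a tert-butyl group and no hydrogen, and C4 bears two hydrogens. Both ends of the chain are therefore unsubstituted methylene carbons, and the two alkyl groups sit on inner atoms of the chain, the ethyl group on the central carbon and the tert-butyl group on C3.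

In the product, `CCC1=[C:3](C(C)(C)C)[CH2:4][CH2:5][CH+:1]1`, the new bond closes a five-membered ring in which C4 and C5 are adjacent methylene groups. The ring double bond lies between C3, with its tert-butyl group, and the ethyl-bearing carbon, and the formal positive charge stands on C1, which bears one hydrogen.

Electronic energies in the gas phase, barriers from the reactant at its lowest located minimum; both levels on geometries from B3LYP-D3(BJ)/def2-SVP. At M06-2X/def2-TZVP this step's barrier is 5.9 kcal/mol, at ωB97M-V/def2-TZVP 5.0 kcal/mol: a move by -0.9 kcal/mol. The 188 steps of its class computed alike show -1.2 kcal/mol in the median for that change, eight of ten between -1.7 kcal/mol and -0.8 kcal/mol: this step lies inside that span. For a next step of this class computed alike: add the class's median to the barrier at M06-2X/def2-TZVP and allow for 0.5 kcal/mol: in eight of ten or more of these steps the sum lay that near the barrier at ωB97M-V/def2-TZVP. On this step itself 5.9 kcal/mol with the median added gives 4.7 kcal/mol, 0.3 kcal/mol from the 5.0 kcal/mol at ωB97M-V/def2-TZVP: within that allowance; taken as it is, the barrier at M06-2X/def2-TZVP misses that at ωB97M-V/def2-TZVP by 0.9 kcal/mol; this step is one of the 188 steps counted.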